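Student: How would I estimate the barrier and the three hydrogen distances at the saddle point when dihydrogen adds to an azadiene like this one?

Let us state the problem as it is set. The reaction is `[H]/[N:9]=[CH:2]/[C:7](C)=[CH:4]/N.[H][H]>>C/[C:7](=[CH:2]/[NH2:9])[CH2:4]N`. Wanted are the barrier and, at the transition state, the lengths of C4-Ha, N9-Hb and Hb-Ha. The RGD1 data set gives the saddle point and the energies: electronic energies at B3LYP-D3/TZVP in the gas phase, each side as the set optimised it, each molecule on its own. Ours, on the set's geometries, are the bond orders (Wiberg, IAO basis) and the IAO charges, at B3LYP-D3(BJ)/def2-SVP. The set assigned the saddle point to this reaction with a trained classifier, and it reports no path followed from it at a DFT level.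

Begin with the drawn structures. The reactant has a chain N9, C2, C7, C4, with double bonds N9-C2 and C4-C7, a methyl group on C7 and an amino group on C4. In the product Hb sits on N9 and Ha on C4. So C4-Ha forms, N9-Hb forms and Hb-Ha breaks. N9-C2 drops to a single bond, C7-C2 rises to a double bond, and C4-C7 drops to a single bond. The reacting atoms at the saddle point form a ring of six atoms.

How high is the barrier? The forecaster reasoned that the strong bond of dihydrogen would have to be largely broken before the new bonds give much back. It thought that the amino group stabilises the reactant by conjugation, and that this would vanish once C4 becomes tetrahedral. The forecaster argued that the same group should make C4 a poor acceptor for a hydridic Ha. The lone pair on N9 was expected to help somewhat by taking Hb as a proton. For the same reason the forecaster expected the contact to nitrogen to be the more advanced of the two new ones.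

The calculation gives a 28.5 kcal/mol barrier above the separate reactants. On the height, the blind forecast of 50.0 kcal/mol for the barrier was 21.5 kcal/mol too high. Beside it stand a reaction energy that comes to -20.0 kcal/mol and a reverse barrier above the product that comes to 48.5 kcal/mol.

Now the geometry. The optimised saddle point has 1.81 Å for C4-Ha and 1.29 Å for N9-Hb and 1.01 Å for Hb-Ha at the transition state. The forecast of 1.58 Å for C4-Ha was 0.23 Å too short. For the contact at nitrogen, the forecast of 1.40 Å for N9-Hb was 0.11 Å too long, which counts as a hit. In bond orders, the bond order of N9-Hb at the transition state, 0.48, is larger than that of C4-Ha, 0.30.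

Answer: a barrier of 28.5 kcal/mol above the separate reactants at B3LYP-D3/TZVP; C4-Ha at 1.81 Å and N9-Hb at 1.29 Å and Hb-Ha at 1.01 Å at the transition state.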